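`C[C:1](=[O:7])[O:6][CH2:8][C@H:3](C)c1ccc([N+](=O)[O-])cc1`

Look at the bonds to make and break: H3-O7 forms, while H3-C3 and C8-O6 break, in the reaction `C[C:1](=[O:7])[O:6][CH2:8][C@H:3](C)c1ccc([N+](=O)[O-])cc1>>C[C:1]([OH:7])=[O:6].C[C:3](c1ccc([N+](=O)[O-])cc1)=[CH2:8]`. As drawn, from left to right, this step is an ester pyrolysis (syn elimination of an acid from a carboxylic or carbonic ester). On the left stands one molecule, `CC(=O)OC[C@H](C)c1ccc([N+](=O)[O-])cc1`, and on the right stand two, `CC(=O)O` and `C=C(C)c1ccc([N+](=O)[O-])cc1`.

Read the left side from the ester end. C1 is the carbonyl carbon, with a methyl group, a double bond to O7 and a single bond to O6. O6 leads on to the methylene carbon C8, and C8 is joined to C3. C3 carries a methyl group, the nitrophenyl ring and the hydrogen H3. So H3 has to reach O7, the carbonyl oxygen of the ester group, and O6 has to come away from C8. The reacting atoms H3, O7, C1, O6, C8 and C3 form a ring of six atoms at the transition state. On the right, C3-C8 rises to a double bond, which gives the alkene. In the acid, O6-C1 rises to a double bond and C1-O7 drops to a single bond, with the former H3 now on O7. The nitrophenyl ring and its nitro group stand the same on both sides.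

Now the path itself. Unless something else is named, an energy here is an electronic energy at B3LYP-D3(BJ)/def2-SVP in the gas phase, and a barrier is counted from the minimum at the reactant end of the path. Bond orders are Wiberg bond orders in the IAO basis.

Put a ruler on H3-O7, H3-C3 and C8-O6: the point at 52% of the stretch of the path in which the bonds change has an electronic energy at B3LYP-D3(BJ)/def2-SVP in the gas phase of 30.6 kcal/mol above the minimum at the reactant end of the path, with 1.57 Å for H3-O7 (bond order 0.12), 1.10 Å for H3-C3 (0.74), 1.65 Å for C8-O6 (0.81).

Where on the way from H3-C3 to H3-O7 does the transition state lie? The transition state lies at 68% of the stretch of the path in which the bonds change.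

How high is the transition state on the way to moving H3? The calculation gives a barrier of 44.8 kcal/mol above the minimum at the reactant end of the path, in electronic energy at B3LYP-D3(BJ)/def2-SVP in the gas phase. Beside it stands a barrier of 49.8 kcal/mol above the minimum at the reactant end of the path, in electronic energy at ωB97M-V/def2-TZVP//B3LYP-D3(BJ)/def2-SVP in the gas phase.

How far have H3-O7, H3-C3 and C8-O6 come at the transition state? Judged by how far the bond changes have come at the transition state, 54% on average (under 40% early, over 60% late), the transition state is central; the per cent of the stretch says where it lies on the way, which is another measure.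

Do H3-O7, H3-C3 and C8-O6 change together or one after the other? Along the path H3-C3 and H3-O7 change together. Along the path H3-C3 and C8-O6 change together. H3-C3 reaches half of its change at 66% of the stretch of the path in which the bonds change, H3-O7 reaches half of its change at 67% of that stretch, and C8-O6 reaches half of its change at 69% of that stretch. The path runs in one stage.

Put the ruler back on H3-O7, H3-C3 and C8-O6: the point at 98% of the stretch of the path in which the bonds change has an electronic energy at B3LYP-D3(BJ)/def2-SVP in the gas phase of 25.7 kcal/mol above the minimum at the reactant end of the path, with 0.98 Å for H3-O7 (bond order 0.77), 1.88 Å for H3-C3 (0.05), 2.18 Å for C8-O6 (0.10). From the point at 98% of that stretch the energy has 17.8 kcal/mol yet to fall to the minimum at the product end of the path. The calculation has a reaction energy between the minima at the two ends of the path, in electronic energy at B3LYP-D3(BJ)/def2-SVP in the gas phase that comes to 7.9 kcal/mol.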